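Start with the bonds that have to be made and broken, as this drawing shows them: `C1C[N+:8]([O-:9])=[CH:4]C1.CN(C)C(=O)[C:2]#[N:7]>>CN(C)C(=O)[C:2]1=[N:7][C@@H:4]2CCC[N:8]2[O:9]1`. As drawn, from left to right, this step is a 1,3-dipolar cycloaddition of a nitrone to a nitrile. Two bonds form, C4-N7 and O9-C2, and neither partner loses an atom. C4-N8 drops to a single bond. N7-C2 starts as a triple bond and ends as a double bond. The nitrone, `[O-:9][N+:8]1=[CH:4]CCC1`, is a ring of five atoms: N8, C4 and three methylene groups. N8 carries the formal plus charge, and O9, its one substituent outside the ring, carries the formal minus charge. C4 is the ring carbon double-bonded to N8, and it bears one hydrogen and one methylene group of the ring. The nitrile, `CN(C)C(=O)[C:2]#[N:7]`, is a small open-chain molecule. C2 stands between N7 and the carbonyl carbon of a dimethylamide group, and N7 has nothing else on it. The carbonyl and the two methyl groups on the amide nitrogen appear nowhere in the list of changing bonds. As drawn, O9 ends up on C2 and N7 ends up on C4. The product, `CN(C)C(=O)[C:2]1=[N:7][C@@H:4]2CCC[N:8]2[O:9]1`, has a new ring of five atoms, made up of O9, C2, N7, C4 and N8, and it shares C4-N8 with the old ring. C2 now bears O9, the dimethylamide group and its double bond to N7. C4 is now a stereocentre bearing hydrogen, N7, N8 and a methylene group. The formal charges on N8 and O9 are gone. Barriers from the separated molecules, in electronic energy, in the gas phase, on geometries optimised at B3LYP-D3(BJ)/def2-SVP. From M06-2X/def2-TZVP to ωB97M-V/def2-TZVP this step's barrier goes from 8.8 kcal/mol to 7.1 kcal/mol: by -1.7 kcal/mol. Of its class 49 steps are computed alike: for them that move has a median of -1.3 kcal/mol, and eight of ten lie between -1.9 kcal/mol and -0.8 kcal/mol: this step lies inside that span. In eight of ten or more of these steps the class's median, added to the barrier at M06-2X/def2-TZVP, gave the barrier at ωB97M-V/def2-TZVP to within 0.6 kcal/mol: on a next step of the class computed alike allow for that much. This step's own sum, 7.5 kcal/mol, misses its barrier at ωB97M-V/def2-TZVP by 0.4 kcal/mol: within the allowance; taken as it is, the barrier at M06-2X/def2-TZVP misses that at ωB97M-V/def2-TZVP by 1.7 kcal/mol; this step is one of the 49 steps counted.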